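Let us put on the board what the forecaster has in front of it. It sees the two structures, the bonds that change, the level and the medium, and it sees no number of the calculation. We draw the same thing for ourselves: `CC(C)(C)[C:8]1=[CH:9]C[CH:4]=[CH:6]1.N#C[C:5]#[C:3]C#N>>CC(C)(C)[C:8]1=[CH:6][C@@H:4]2C[C@H:9]1[C:5](C#N)=[C:3]2C#N`.

The step drawn here, read from left to right, is a Diels-Alder reaction with an alkyne as the dienophile.

Partner A is `CC(C)(C)[C:8]1=[CH:9]C[CH:4]=[CH:6]1`, which bears C4, C6, C8 and C9, and partner B is `N#C[C:5]#[C:3]C#N`, which bears C3 and C5.

We read the drawing slowly. C9-C5 and C4-C3 are the two new bonds. C8-C6 rises to a double bond, while C9-C8 and C6-C4 drop to single bonds. C5-C3 goes from a triple bond to a double bond. C3 and C5 each bear a cyano group, and the tert-butyl group stands on C8, next to C9.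

The forecaster reasoned that the two cyano groups make the alkyne strongly electron-poor. It reasoned that the ring holds the ends of the diene in the right geometry, and that this should help further. The forecaster judged that an alkyne should react somewhat less readily than the matching alkene, and that the double activation should compensate. A low barrier would be the result. The forecaster argued that the tert-butyl group near C9 should stretch the forming bond at that end, so C9-C5 should be somewhat longer than C4-C3. The forecaster concluded that a strongly activated alkyne and a preorganised diene should meet at an early transition state with long forming bonds.

Now we turn to the calculation, and we take the climb as our starting point. Unless something else is named, barriers are counted from the separated molecules and given in electronic energy, in the gas phase, at PBE0-D3(BJ)/def2-TZVP//B3LYP-D3(BJ)/def2-SVP. One estimate of the climb is a 4.1 kcal/mol barrier at B3LYP-D3(BJ)/def2-SVP in the gas phase, in electronic energy, above the separated molecules. The second estimate is a 3.0 kcal/mol barrier at PBE0-D3(BJ)/def2-TZVP//B3LYP-D3(BJ)/def2-SVP in the gas phase, in electronic energy, above the separated molecules. The blind forecast of 12.0 kcal/mol for the barrier in electronic energy above the separated molecules at PBE0-D3(BJ)/def2-TZVP//B3LYP-D3(BJ)/def2-SVP in the gas phase came out 9.0 kcal/mol too high.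

What kind of path do we have? The path runs in one stage, through a saddle point with a single imaginary frequency of 359i cm-1. C9-C5 makes up 52% of the stretching of the two forming bonds in the imaginary mode, and C4-C3 makes up 48% of the stretching of the two forming bonds in the imaginary mode.

Let us look at the two forming bonds one at a time. The optimised saddle point has a C9-C5 distance of 2.21 Å at the transition state. The forecast of 2.30 Å for C9-C5 came out 0.09 Å too long, which counts as a hit. At the other end of the diene we find a C4-C3 distance of 2.30 Å. The forecast of 2.22 Å for C4-C3 came out 0.08 Å too short, which counts as a hit. Side by side, C9-C5 at the transition state, 2.21 Å, is shorter than C4-C3, 2.30 Å. The forecast that C9-C5 would be the longer of the two does not hold. For scale, we set beside these a C9-C5 distance of 1.54 Å at the product end of the path and a C4-C3 distance of 1.55 Å.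

What does it cost to bring the two partners into this geometry? The electronic distortion energy of partner B at B3LYP-D3(BJ)/def2-SVP in the gas phase, 14.8 kcal/mol, is larger than that of partner A, 13.4 kcal/mol. Against that cost the calculation sets an electronic interaction energy of -24.2 kcal/mol between the two distorted partners at the transition state at B3LYP-D3(BJ)/def2-SVP in the gas phase. As for the frontier orbitals, the gap from the HOMO of partner A to the LUMO of partner B at B3LYP-D3(BJ)/def2-SVP, 2.5 eV, is smaller than the gap from the HOMO of partner B to the LUMO of partner A at B3LYP-D3(BJ)/def2-SVP, 8.7 eV.

How far have the bonds come at the saddle point? By bond order is meant the Wiberg bond order in the IAO basis, at B3LYP-D3(BJ)/def2-SVP. The two forming bonds carry a bond order of 0.32 for C9-C5 at the transition state and a bond order of 0.28 for C4-C3. In the ring of partner A we write down a bond order of 1.35 for C8-C6, a bond order of 1.42 for C9-C8 and a bond order of 1.49 for C6-C4. Between the two alkyne carbons we find a bond order of 2.17 for C5-C3. On average the two forming bonds stand at 30% of their change in bond order. The blind forecast that the transition state would be early holds: this is an early transition state.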